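`O(c1cc(ccc1OC)[C@H]1C[CH2:3][N:1]([C:6]([NH:4]c2ccccc2)=[O:5])[CH2:2]1)C1CCCC1`

Around the moving bond sit the carbonyl oxygen O5, the nitrogen N4 with its phenyl ring, and the ring methylenes C2 and C3, both bonded to N1 of a pyrrolidine ring. Here is the whole molecule: `O(c1cc(ccc1OC)[C@H]1C[CH2:3][N:1]([C:6]([NH:4]c2ccccc2)=[O:5])[CH2:2]1)C1CCCC1`. The motion is a rotation around the carbon-nitrogen bond of a urea. The carbonyl carbon C6 holds O5, N4 and N1, and turning about C6-N1 carries the whole pyrrolidine ring past O5 and N4. Energies and geometries were obtained with the neural network potential OrbMol v2. The ring is lopsided: C2 is bonded to the stereocentre carrying the aryl group, with its methoxy and cyclopentyloxy substituents, while C3 is bonded to an unlabelled methylene. The drawing leaves plenty open. Which of C2 and C3 faces O5 at each end? Which way do they lean at the top of the turn? What happens to C6-N1 and to the shape at N1 along the way? Does C6-N4 respond, and does C6-O5? And what does the turn cost?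

First, the ends of the path. In the form it leaves C2 stands on the side of O5, and in the form it reaches C3 does. The dihedral angle O5-C6-N1-C3 is about 155° in the form it leaves, 57° in the transition state and about -10° in the form it reaches. At the transition state the dihedral angle O5-C6-N1-C2 comes to -61°; it is about 5° in the form it leaves and about -145° in the form it reaches. At the saddle point C2 and C3 straddle the carbonyl plane and lean toward O5.

Now the bonds and the geometry at N1. At the saddle point C6-N1 reads 1.44 Å; it is 1.37 Å in the form it leaves and 1.38 Å in the form it reaches. The angle sum at N1 goes from 354° in the form it leaves to about 330° in the transition structure and to 347° in the form it reaches. On the phenyl-bearing side of C6, at the saddle point C6-N4 stands at 1.36 Å; it is 1.38 Å in the form it leaves and 1.38 Å in the form it reaches. C6-O5 stays at 1.22 Å throughout.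

Last, the energies. The zero is the starting form, in gas-phase electronic energy. The path crosses a saddle point 11.6 kcal/mol above the start. The barrier rests on one starting conformer. The end lies 1.8 kcal/mol above the start. Only one of the two ways over the top was followed. From the end form, the molecule faces a return barrier of 9.8 kcal/mol. OrbMol v2 approximates ωB97M-V/def2-TZVPD.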